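Exam question: what happens along the path of `CC/[CH:9]=[N+:7](/C)[CH2-:8].C/[CH:2]=[CH:1]\OC(F)(F)F>>CC[C@H:9]1[N:7](C)[CH2:8][C@@H:2](C)[C@H:1]1OC(F)(F)F`, where does its transition state lie, and how high is its barrier?

The step drawn here, read from left to right, is a 1,3-dipolar cycloaddition of an azomethine ylide to an alkene.

Start at the reactant end, with the two partners as drawn. One partner is `CC/[CH:9]=[N+:7](/C)[CH2-:8]`. In it N7 stands between C9 and C8 and carries the formal positive charge; it is double-bonded to C9 and single-bonded to C8, and C8 carries the formal negative charge. N7 also bears a methyl group, and C9 bears an ethyl group. The other partner is `C/[CH:2]=[CH:1]\OC(F)(F)F`, with a double bond between C1 and C2. C1 bears the trifluoromethoxy group through its oxygen, and C2 bears a methyl group. As drawn, C9, C1 and C2 each carry one hydrogen, and C8 carries two.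

Setting these beside the product, `CC[C@H:9]1[N:7](C)[CH2:8][C@@H:2](C)[C@H:1]1OC(F)(F)F`, shows which bonds must change. Two bonds form: C9-C1 and C8-C2. Each joins an end of the chain of C9, N7 and C8 to one alkene carbon, and together they close a ring of C9, N7, C8, C2 and C1. C9-N7 drops to a single bond. C1-C2 drops to a single bond. The drawn product carries no formal charge, and in its ring C9, C1 and C2 are stereocentres. The transition state of this step is exo, with the reacting atoms in a ring of five atoms.

For the energies, unless something else is named, an energy here is an electronic energy at B3LYP-D3(BJ)/def2-SVP in the gas phase and a barrier is counted from the complex of the two partners. For the bonds, the charges are IAO charges and the bond orders are of Wiberg's kind, in the IAO basis.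

The atoms to look at are C9 with C1 and C8 with C2: 1% of the way along the stretch of the path in which the bonds change, the electronic energy at B3LYP-D3(BJ)/def2-SVP in the gas phase lies 2.6 kcal/mol above the complex of the two partners; C9-C1 measures 2.86 Å (bond order 0.07), C8-C2 measures 2.87 Å (0.08).

Where on the path does the transition state lie? The transition state lies at 37% of the stretch of the path in which the bonds change.

How high is the transition state? The calculation gives a barrier that comes to 4.9 kcal/mol in electronic energy above the complex of the two partners at B3LYP-D3(BJ)/def2-SVP in the gas phase. Beside it stands a barrier that comes to 6.5 kcal/mol in electronic energy above the complex of the two partners at ωB97M-V/def2-TZVP//B3LYP-D3(BJ)/def2-SVP in the gas phase.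

How far have the two forming bonds come at the transition state? At the transition state the two forming bonds stand, on average, at 24% of their change in bond order; under 40% counts as early and over 60% as late, so it is early; the per cent of the stretch measures something else, the place on the way. Over the whole step, the path runs in one stage.

The same atoms, C9 with C1 and C8 with C2, are the ones to read again near the close of the stretch: 99% of the way along the stretch of the path in which the bonds change, the electronic energy at B3LYP-D3(BJ)/def2-SVP in the gas phase lies 43.6 kcal/mol below the complex of the two partners; C9-C1 measures 1.77 Å (bond order 0.88), C8-C2 measures 1.62 Å (0.95).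

The path goes on beyond the point at 99% of that stretch: the energy there is still 14.3 kcal/mol above the minimum at the product end of the path. In the calculation, the whole step comes out with a reaction energy of -57.9 kcal/mol in electronic energy between the minima at the two ends of the path at B3LYP-D3(BJ)/def2-SVP in the gas phase.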